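Here is the step as drawn, so read it slowly: `[c:8]1c(nc(nc1-n1cccn1)-c1occc1)N(C[CH:4]=[CH2:7])C(CN1CCN(C)CC1)=O>>C1CN(CCN1CC(N1c2nc(nc([c:8]2[C@H:4](C1)[CH2:7])-n1nccc1)-c1ccco1)=O)C`. Begin with what sits around the reacting atoms. C8 belongs to a six-membered ring with two nitrogens, and it carries the radical. One ring neighbour of C8 bears the pyrazolyl group, and the other bears an amide nitrogen. That nitrogen holds two substituents: an acyl group with a methylpiperazine on it, and an allyl group whose inner alkene carbon is C4 and whose terminal methylene is C7. In kind, the step is a closure of a five-membered ring by an aryl radical onto an allyl group.

What has to change? C4-C8 forms. C7-C4 falls to a single bond, and in the product C7 is a methylene group carrying the radical. For C7-C4, your reference is a C7-C4 distance of 1.33 Å at the start of the path. Now two questions for you. How far apart do C4 and C8 stand at the transition state, and how long is C7-C4 there? The computation gives C4-C8 of length 2.30 Å in the transition structure and a C7-C4 distance of 1.34 Å at the saddle point. And in the new ring? The optimised structure shows C4-C8 at 1.52 Å in the path's last minimum and a C7-C4 distance of 1.49 Å at the path's end.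

Now we turn to the energies. For these, note that energies are gas-phase free energy (low modes treated after Grimme, 1 atm and 298 K), measured from the starting minimum. Both energies and geometries were taken from OrbMol v2, a neural network potential. What is the barrier? The step has a 2.0 kcal/mol barrier. And where does the step finish? Here you get a reaction energy of -33.8 kcal/mol, between the minima at either end. The barrier comes from one initial conformer. The potential was trained to match ωB97M-V/def2-TZVPD.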